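Start with the bonds in this step: `[CoH:5]<-1(<-[C-]#[O+])(<-[CH2:1]=[CH:3]1Cn1c(c2c(cccc2)c(Cc2ccccc2)n1)=O)(<-[C-:2]#[O+])<-[C-]#[O+]>>[Co:5](<-[C-]#[O+])([CH2:1][CH2:3]Cn1nc(c2c(cccc2)c1=O)Cc1ccccc1)(<-[C-:2]#[O+])<-[C-]#[O+]`. C3-H5 forms while Co5-H5 and Co5-C3 turn into an agostic contact. The step is a hydride shift from cobalt to the inner carbon of a bound alkene. What sits on the metal? In the starting complex Co5 holds three carbon monoxide ligands. Cobalt also carries the hydrogen H5 and the alkene C1-C3, and C3 bears a methylene group joined to a ring nitrogen of a benzylphthalazinone. The origin of the energies and coordinates is OrbMol v2, which is a neural network potential; OrbMol v2 approximates ωB97M-V/def2-TZVPD, and a small network trained at that level on similar steps corrected both geometries and energies. All three points were computed with paired spins, as a singlet.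

The forecaster had the structures, the type of step, the method and a remark on the start, and no number. The forecaster placed the hydride on the axis of the metal's arrangement, with the alkene in the equatorial plane and its carbon-carbon axis running across the bond from metal to hydride. It reasoned that the strong acceptor ligands left the metal a weak back-donor, which kept the alkene loosely held, its bond little stretched and its migration easy. It judged the transfer itself nearly free of cost once the alkene was aligned, and it charged the barrier mainly to turning the alkene out of its favoured orientation while the equatorial ligands bent away, with a little strain added as C3 swung towards H5 with its bulky heterocyclic methylene group. For the product it expected an alkyl with an open site, partly filled by a weak agostic contact from a hydrogen on C3, possibly H5 itself. It reasoned that a strong carbon-hydrogen bond and a metal-carbon bond replaced the metal-hydride bond and the hold on the alkene, and it called the step mildly downhill. It expected an early to central saddle point, as suits a low barrier and a small driving force, with the metal-hydride bond stretched only slightly and the hydrogen still mostly on the metal.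

What did the calculation find? Numbers mean gas-phase electronic energy, measured from the starting minimum. The step has a 9.8 kcal/mol barrier. The path started from a single starting conformer. The second minimum sits 1.7 kcal/mol above the first, and that leaves 8.1 kcal/mol for the reverse step.

How far has the hydrogen travelled? C3-H5 is 1.68 Å at the top and 1.17 Å at the finish. Co5-H5 comes to 1.49 Å at the top, against 1.47 Å at the outset and 1.71 Å at the finish. At the top Co5-C3 comes to 2.12 Å; it is 2.08 Å at the outset and 2.20 Å at the finish. The angle Co5-H5-C3 measures 83° at the top. What happens to the alkene? C3-C1 moves from 1.39 Å at the outset to 1.40 Å at the top and to 1.50 Å at the finish. Co5-C1 moves from 2.06 Å at the top to 1.97 Å at the finish. How does it lie? At the start the alkene lies across the line from Co5 to H5, and at the transition state it is still partly turned. And the carbon monoxide ligands? At the start C2 stands opposite H5 on Co5, and at the end it stands beside H5. Co5-C2 is 1.84 Å at the outset, 1.79 Å at the top and 1.78 Å at the finish. What holds the product together? At the end H5 and C3 are held by Co5 in an agostic contact, which the drawing leaves out.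

How did the forecast fare? The guess of 8.0 kcal/mol for the barrier ended up 1.8 kcal/mol too low, and the forecast of -3.0 kcal/mol for end minus start ended up 4.7 kcal/mol too low. On the saddle point, the forecast of 1.72 Å for C3-H5 at the saddle was 0.04 Å too long. On Co5-H5 in the transition structure the forecaster said 1.52 Å, which is 0.03 Å too long.

Zero-point energy is not part of the electronic energies, while a hydrogen moves in this step. Forms with the ligands rearranged were not computed, and no other reactive group of the molecule was tested. The calculation did not choose which carbon ends on cobalt; the drawing set it.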